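Start with what sits on or next to the reacting atoms, reading straight off the drawing: `CN1[CH2:3][CH:7]=[C:5](c2cccc(C(F)(F)F)c2)[CH2:8]1>>Cn1[cH:3][cH:7][c:5](-c2cccc(C(F)(F)F)c2)[cH:8]1.[H][H]`. The reactant is `CN1[CH2:3][CH:7]=[C:5](c2cccc(C(F)(F)F)c2)[CH2:8]1`, with a ring of five members: one nitrogen and four carbons. That nitrogen carries a methyl group. Note to self: C3 and C8 are the two ring carbons bonded to the nitrogen, and each is a methylene carbon carrying two hydrogens, with H3 on C3 and H8 on C8. C3 has C7 as its other ring neighbour, and C8 has C5. C7 carries one hydrogen and is double-bonded to C5. C5 carries no hydrogen; it bears a phenyl ring, and that phenyl ring has a trifluoromethyl group meta to its bond to C5. The products are `Cn1ccc(-c2cccc(C(F)(F)F)c2)c1` and `[H][H]`.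

As drawn, from left to right, this step is a loss of dihydrogen from a five-membered ring (a 1,4-elimination across the ring).

Now the bookkeeping, one bond at a time. H3 and H8 start on different carbons, and those two carbons are linked through the nitrogen on one side and through C7 and C5 on the other. The H3-C3 bond breaks. The C8-H8 bond breaks. H3-H8 forms, and that new bond makes the dihydrogen molecule. Two bonds break and one forms, all three at hydrogen. The carbon skeleton of the ring stays in place, and its bonds change order instead: C3-C7 rises to a double bond, C5-C8 rises to a double bond, and C7-C5 drops to a single bond.

Check the ends of the drawing against that list. In the product, C3 and C8 each keep one hydrogen, C7 keeps its hydrogen, and C5 keeps the phenyl ring. The methyl group stays on the nitrogen, which now sits between two ring carbons that each carry a double bond. The phenyl ring now sits on a carbon of the C5-C8 double bond. The trifluoromethyl group is untouched.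

What to look up each time I come back to this: how far have H3-H8, H3-C3 and C8-H8 come at the saddle point, and where does this step stand among others of its class?

Energies are electronic, at B3LYP-D3(BJ)/def2-SVP in the gas phase, counted from the minimum at the reactant end of the path; how far a bond has come means the share made of its change in Wiberg bond order between the path's two ends. This step's barrier is 45.6 kcal/mol and its reaction energy +2.7 kcal/mol. At the saddle point H3-H8 measures 1.12 Å (bond order 0.39), H3-C3 measures 1.51 Å (bond order 0.47) and C8-H8 measures 1.49 Å (bond order 0.49). The 128 steps of its class, computed alike, have a median of 47% for how far the three forming and breaking bonds have come at the saddle point, and eight of ten lie between 45% and 55%; here it is 45% on the mean: this step lies at the lower edge of that span. These steps split at their median reaction energy, +10.1 kcal/mol: the less uphill half has its saddle points at a median of 45%, the other half at 48%: in this class the bonds have come less far at the saddle points of the less uphill steps; this step is of the less uphill half. Taken class by class, 87 classes computed alike: the classes' saddle points lie at a median of 27% in the third with the most downhill median reaction energies (-107.9 kcal/mol to -31.5 kcal/mol), 39% in the middle third, 51% in the third at the uphill end (-9.5 kcal/mol to +39.7 kcal/mol); this step's class, at +10.1 kcal/mol, belongs to the last third; for related steps textbooks know this direction, the more downhill the earlier the saddle point, as the Hammond postulate.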